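What can be said for certain before any calculation is consulted? Start with what the two paths share. Both begin from the same two molecules. One is `CC[C:7]#[N+:2][CH2-:8]`, in which C7 carries an ethyl group and is joined to N2 by a triple bond, while N2 carries the methylene end C8, drawn with a formal negative charge. The other is `C[C:5]#[C:1]C(F)F`, an alkyne whose C5 carries a methyl group and whose C1 carries a difluoromethyl group. Either product is a five-membered ring. C1-C5 is triple in the drawing of the alkyne and double in each ring, and C7-N2 likewise drops from triple to double.

The fork lies in the pairing of the ends. Path 1 is drawn as `CC[C:7]#[N+:2][CH2-:8].C[C:5]#[C:1]C(F)F>>CC[C:7]1=[N:2][CH2:8][C:1](C(F)F)=[C:5]1C`: C7-C5 and C8-C1 form. Path 2 is drawn as `CC[C:7]#[N+:2][CH2-:8].C[C:5]#[C:1]C(F)F>>CC[C:7]1=[N:2][CH2:8][C:5](C)=[C:1]1C(F)F`: C7-C1 and C8-C5 form. Two new bonds form on each path, and the drawings leave three things open. How far have the new bonds come at each saddle point? How high is each barrier? Can the two barriers be told apart at all?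

Any talk of progress needs its terms fixed: charges are IAO charges and bond orders are Wiberg bond orders in the IAO basis, at B3LYP-D3(BJ)/def2-SVP. What, then, does the saddle point of the first pairing look like? C7-C5 has covered 18% of the way to its product bond order at the transition state of path 1, and C8-C1 has covered 16% of the way to its product bond order. The second pairing has its own two figures: C7-C1 has covered 17% of the way to its product bond order at the transition state of path 2, and C8-C5 has covered 18% of the way to its product bond order.

Those are shares of a bond order, and a sceptic wants heights too. Heights need a stated convention: unless something else is named, an energy here is an electronic energy at ωB97M-V/def2-TZVP on geometries from B3LYP-D3(BJ)/def2-SVP in the gas phase and a barrier is counted from the complex of the two partners. With that fixed, the two barriers can stand side by side: the barrier in electronic energy above the complex of the two partners at ωB97M-V/def2-TZVP//B3LYP-D3(BJ)/def2-SVP in the gas phase on path 1, 10.3 kcal/mol, and that on path 2, 9.5 kcal/mol, are about the same. How wide is the gap between them? The barrier in electronic energy above the complex of the two partners at ωB97M-V/def2-TZVP//B3LYP-D3(BJ)/def2-SVP in the gas phase of path 2 and that of path 1 lie 0.8 kcal/mol apart, which counts as about the same. Can a verdict rest on that gap? Path 2 and path 1 lie too close to name a winner.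

What, then, can be known about the two saddle points, one question at a time? Where do they stand on the way from the partners to the ring? The transition state is early in both paths. Is either new bond out in front within its pair? C7-C5 and C8-C1 are about equally far along at the transition state of path 1, and C8-C5 and C7-C1 are about equally far along at the transition state of path 2.

Next come the charges. C8 forms a new bond on both paths. What does it carry at each saddle point? The charge on C8 at the transition state of path 1, -0.25 e, and that at the transition state of path 2, -0.26 e, are about the same. And the two alkyne carbons? The calculation places -0.16 e on C1 at the transition state of path 1 and -0.01 e on C5. Beside these stand -0.13 e on C1 at the transition state of path 2 and -0.03 e on C5.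

What of the far end of each path? The reaction energy in electronic energy between the minima at the two ends of the path at ωB97M-V/def2-TZVP//B3LYP-D3(BJ)/def2-SVP in the gas phase on path 1, -93.2 kcal/mol, and that on path 2, -93.8 kcal/mol, are about the same.

One question remains: what do the barriers look like with the method used for the geometries? Path 1 has a 9.3 kcal/mol barrier in electronic energy above the complex of the two partners at B3LYP-D3(BJ)/def2-SVP in the gas phase on path 1. Path 2 has an 8.6 kcal/mol barrier in electronic energy above the complex of the two partners at B3LYP-D3(BJ)/def2-SVP in the gas phase on path 2.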